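Look at the two molecules as drawn and ask what sits on or next to the atoms that will react. The furan is `CO[c:8]1[cH:6][cH:9]o[cH:1]1`. C1 and C9 flank the ring oxygen, and C1 is joined to C8, the carbon that carries the methoxy group. C9 has C6 as its other neighbour, a ring carbon that bears only hydrogen. The aldehyde is `Brc1ccc(C[CH:5]=[O:2])cc1`. C5 is the carbonyl carbon, double-bonded to O2, and a methylene link joins it to a bromophenyl ring.

Which bonds can form? C1 and C9 are the two ends of the diene, and C5 and O2 are the two ends of the carbonyl group, so you can pair them in two ways. In the meta paths C1-C5 and C9-O2 form, as in `CO[c:8]1[cH:6][cH:9]o[cH:1]1.Brc1ccc(C[CH:5]=[O:2])cc1>>CO[C:8]1=[CH:6][C@H:9]2O[C@@H:1]1[C@@H:5](Cc1ccc(Br)cc1)[O:2]2`. In the para paths C9-C5 and C1-O2 form, as in `CO[c:8]1[cH:6][cH:9]o[cH:1]1.Brc1ccc(C[CH:5]=[O:2])cc1>>CO[C:8]1=[CH:6][C@H:9]2O[C@@H:1]1[O:2][C@H:5]2Cc1ccc(Br)cc1`. Each pairing comes in an endo and an exo version, which gives you four paths. In all four, the reacting atoms form a ring of six atoms at the transition state. In every product C8-C6 has risen to a double bond and C5-O2 has dropped to a single bond.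

What would you guess from the structures alone? The forecaster reasoned that the methoxy group would push electron density onto C1 and make it the most nucleophilic carbon of the diene. It expected C9 to carry only the donation of the ring oxygen. The forecaster argued that C5 would be the electrophilic end of the carbonyl group and O2 its nucleophilic end. The forecaster reasoned that the best match would come when C1 bonds to C5 and C9 takes O2. The para pairing would force the electron-rich C1 onto the electron-rich oxygen. The forecaster thought that the benzyl group would have no pi system to offer at the reacting centre and would only press against the ring in the endo arrangement. The forecaster judged that exo would lie below endo within each pairing and that the separation between meta and para would be the larger of the two.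

How high are the four barriers? The setting, unless another is named: electronic energy, ωB97M-V/def2-TZVP//B3LYP-D3(BJ)/def2-SVP, the gas phase, with a barrier measured from the separated molecules. The blind forecast that the barriers would rise in the order the exo meta path, the endo meta path, the exo para path and the endo para path does not hold: in rising order of the barrier in electronic energy above the separated molecules at ωB97M-V/def2-TZVP//B3LYP-D3(BJ)/def2-SVP in the gas phase: the endo meta path, 17.8 kcal/mol, and the exo meta path, 17.8 kcal/mol, about the same; the endo para path, 22.6 kcal/mol; the exo para path, 23.7 kcal/mol.

Now follow the paths to their saddle points. The meta pair has 1.85 Å for C1-C5 and 2.07 Å for C9-O2 at the transition state of the endo meta path, and 1.80 Å for C1-C5 and 2.12 Å for C9-O2 at the transition state of the exo meta path. The para pair has 1.82 Å for C9-C5 and 2.05 Å for C1-O2 at the transition state of the endo para path, and 1.83 Å for C9-C5 and 2.06 Å for C1-O2 at the transition state of the exo para path.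

How far have the new bonds come there? Bond orders are Wiberg bond orders in the IAO basis, at B3LYP-D3(BJ)/def2-SVP. The two forming bonds have made 50% of their change in bond order on average at the transition state of the endo meta path, while the two forming bonds have made 52% of their change in bond order on average at the transition state of the exo meta path. For the para pair, the two forming bonds have made 52% of their change in bond order on average at the transition state of the endo para path, and the two forming bonds have made 52% of their change in bond order on average at the transition state of the exo para path. The transition state is central in all four paths.

Set the paths against each other now, starting inside the meta pair. The barrier in electronic energy above the separated molecules at ωB97M-V/def2-TZVP//B3LYP-D3(BJ)/def2-SVP in the gas phase of the endo meta path and that of the exo meta path lie 0.0 kcal/mol apart, which counts as about the same. The endo meta path and the exo meta path lie too close to name a winner. Across the two pairings, the barrier in electronic energy above the separated molecules at ωB97M-V/def2-TZVP//B3LYP-D3(BJ)/def2-SVP in the gas phase of the endo meta path lies 4.8 kcal/mol below that of the endo para path. For the exo para path, the barrier in electronic energy above the separated molecules at ωB97M-V/def2-TZVP//B3LYP-D3(BJ)/def2-SVP in the gas phase of the exo para path lies 5.9 kcal/mol above that of the endo meta path.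

Does one new bond run ahead of the other? At the transition state of the endo meta path, C1-C5 is further along than C9-O2, and at the transition state of the exo meta path, C9-O2 is less advanced than C1-C5. C9-C5 is further along than C1-O2 at the transition state of the endo para path, and at the transition state of the exo para path, C9-C5 is further along than C1-O2. The meta pair shows a synchronicity of 0.72 at the transition state of the endo meta path and a synchronicity of 0.68 at the transition state of the exo meta path. The para pair shows a synchronicity of 0.73 at the transition state of the endo para path and a synchronicity of 0.73 at the transition state of the exo para path.

And what of the products? In rising order of the reaction energy in electronic energy between the separate, relaxed molecules of the two sides at ωB97M-V/def2-TZVP//B3LYP-D3(BJ)/def2-SVP in the gas phase: the exo meta path, -6.6 kcal/mol, and the endo meta path, -6.3 kcal/mol, and the exo para path, -6.2 kcal/mol, and the endo para path, -5.6 kcal/mol, about the same.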